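Let us read the drawing first: `CO/[C:2](=[CH:1]\CCC[CH:5]=[CH2:4])[CH:7]=[CH2:6]>>CO[C:2]1=[CH:7][CH2:6][CH2:4][C@@H:5]2CCC[C@H:1]21`. The methoxy group sits on C2, which carries a double bond to C1 and a single bond to C7. C7 in turn carries a double bond to the methylene end C6. On C1 hangs a chain of three methylene groups, and that chain ends at C5, which carries a double bond to the methylene end C4. Two bonds form, C1-C5 and C6-C4. C1-C2, C7-C6 and C5-C4 each drop to a single bond, and C2-C7 rises to a double bond. The product holds a six-membered ring and a five-membered ring, and the two rings share C1-C5.

As drawn, from left to right, this step is an intramolecular Diels-Alder reaction.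

We take the saddle point and the minima on both sides as optimised at B3LYP-D3(BJ)/def2-SVP, and that saddle point has a trans ring fusion. Every other level on our board is a single point on those structures. How high is the barrier? What is the reaction energy? And how far do these numbers differ from level to level?

The setting, unless another is named: electronic energy, B3LYP-D3(BJ)/def2-SVP, the gas phase, with a barrier measured from the reactant at its lowest located minimum. The step has a barrier of 22.6 kcal/mol in electronic energy above the reactant at its lowest located minimum at B3LYP-D3(BJ)/def2-SVP in the gas phase. From reactant to product the calculation finds a reaction energy that comes to -36.9 kcal/mol in electronic energy between the reactant and the product, each at its lowest located minimum at B3LYP-D3(BJ)/def2-SVP in the gas phase.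

Now only the basis set changes. The step shows a barrier of 25.4 kcal/mol in electronic energy above the reactant at its lowest located minimum at B3LYP-D3(BJ)/def2-TZVP//B3LYP-D3(BJ)/def2-SVP in the gas phase. Beside it stands a reaction energy that comes to -30.6 kcal/mol in electronic energy between the reactant and the product, each at its lowest located minimum at B3LYP-D3(BJ)/def2-TZVP//B3LYP-D3(BJ)/def2-SVP in the gas phase. Set against B3LYP-D3(BJ)/def2-SVP, B3LYP-D3(BJ)/def2-TZVP//B3LYP-D3(BJ)/def2-SVP raises the barrier, counted from the reactant at its lowest located minimum, by 2.8 kcal/mol; both barriers are in electronic energy in the gas phase.

We return to the basis set of the optimisation and put a new functional on the board. Here we read a barrier of 26.5 kcal/mol in electronic energy above the reactant at its lowest located minimum at ωB97X-D/def2-SVP//B3LYP-D3(BJ)/def2-SVP in the gas phase. For the whole step there is a reaction energy that comes to -45.0 kcal/mol in electronic energy between the reactant and the product, each at its lowest located minimum at ωB97X-D/def2-SVP//B3LYP-D3(BJ)/def2-SVP in the gas phase. Set against B3LYP-D3(BJ)/def2-SVP, ωB97X-D/def2-SVP//B3LYP-D3(BJ)/def2-SVP raises the barrier, counted from the reactant at its lowest located minimum, by 3.9 kcal/mol; both barriers are in electronic energy in the gas phase.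

Keeping that functional, we change the basis set. The step now has a barrier of 28.7 kcal/mol in electronic energy above the reactant at its lowest located minimum at ωB97X-D/6-311+G(d,p)//B3LYP-D3(BJ)/def2-SVP in the gas phase. Next to that we note a reaction energy that comes to -39.8 kcal/mol in electronic energy between the reactant and the product, each at its lowest located minimum at ωB97X-D/6-311+G(d,p)//B3LYP-D3(BJ)/def2-SVP in the gas phase. Set against B3LYP-D3(BJ)/def2-SVP, ωB97X-D/6-311+G(d,p)//B3LYP-D3(BJ)/def2-SVP raises the barrier, counted from the reactant at its lowest located minimum, by 6.1 kcal/mol; both barriers are in electronic energy in the gas phase.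

The final entry on the board keeps that basis set and brings one more functional. The calculation arrives at a barrier of 26.9 kcal/mol in electronic energy above the reactant at its lowest located minimum at M06-2X/6-311+G(d,p)//B3LYP-D3(BJ)/def2-SVP in the gas phase. Across the step we write a reaction energy that comes to -37.9 kcal/mol in electronic energy between the reactant and the product, each at its lowest located minimum at M06-2X/6-311+G(d,p)//B3LYP-D3(BJ)/def2-SVP in the gas phase. Set against B3LYP-D3(BJ)/def2-SVP, M06-2X/6-311+G(d,p)//B3LYP-D3(BJ)/def2-SVP raises the barrier, counted from the reactant at its lowest located minimum, by 4.3 kcal/mol; both barriers are in electronic energy in the gas phase.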